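Seeing `[CH:7]#[N+:8][NH-:2].CC(C)(C)O[C:9](C)=[CH2:1]>>CC(C)(C)O[C@:9]1(C)[CH:7]=[N:8][NH:2][CH2:1]1`, the forecaster reasoned that the two ends would pair awkwardly in this direction.

The step drawn here, read from left to right, is a 1,3-dipolar cycloaddition of a nitrile imine to an alkene.

Partner A is `[CH:7]#[N+:8][NH-:2]`, which bears N2, C7 and N8, and partner B is `[CH2:1]=[C:9](C)OC(C)(C)C`, which bears C1 and C9.

Reading the drawing: N8 carries the formal plus, N2 the formal minus, and C7 is the carbon end with its one hydrogen. In partner B, C9 bears a methyl group and the tert-butoxy oxygen, while C1 is a bare methylene end. Two bonds form, C7-C9 and N2-C1, and the product holds a five-membered ring of C9, C7, N8, N2 and C1.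

The forecaster pictured C7 as the acceptor site of the dipole and N2 as its donor site. The forecaster judged C1 to be the nucleophilic end of the alkene and C9 the carbocation-like end. The forecaster concluded that electrophile would meet electrophile in this orientation, and that nucleophile would meet nucleophile. That mismatch should add to the barrier. Approach of C7 to C9 should be hard as well, with the tert-butoxy group and the methyl group on that carbon. The forecaster thought nitrile imines very reactive all the same, and it expected that reactivity to offset these costs in part.

For the lengths, the forecaster reasoned that the carbon end of the dipole would carry the larger orbital coefficient, so C7-C9 should be the shorter forming bond at the saddle point. The forecaster expected the groups on C9 to keep the difference between the two lengths small. The forecaster pictured the transition state as central, about midway between reactants and product.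

Now the calculation. The path runs in one stage, and the saddle point has a single imaginary frequency of 438i cm-1.

On to the height of the step. Here the level is ωB97M-V/def2-TZVP//B3LYP-D3(BJ)/def2-SVP in the gas phase, energies are told in free energy (harmonic, 1 atm) and a barrier is measured from the complex of the two partners, save where something else is named. A first figure to note down is a barrier of 11.1 kcal/mol in electronic energy above the separated molecules at B3LYP-D3(BJ)/def2-SVP in the gas phase. Next, the cost of bending the two molecules: the electronic distortion energy of partner B at B3LYP-D3(BJ)/def2-SVP in the gas phase, 7.5 kcal/mol, is smaller than that of partner A, 16.3 kcal/mol. Between them the calculation has an electronic interaction energy of -12.8 kcal/mol between the two distorted partners at the transition state at B3LYP-D3(BJ)/def2-SVP in the gas phase.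

Frontier orbitals, for my own reference. Partner A has the HOMO of partner A at -6.5 eV at B3LYP-D3(BJ)/def2-SVP and the LUMO of partner A at -0.7 eV at B3LYP-D3(BJ)/def2-SVP. Partner B has the HOMO of partner B at -6.0 eV at B3LYP-D3(BJ)/def2-SVP and the LUMO of partner B at 1.0 eV at B3LYP-D3(BJ)/def2-SVP. The gap from the HOMO of partner B to the LUMO of partner A at B3LYP-D3(BJ)/def2-SVP, 5.3 eV, is smaller than the gap from the HOMO of partner A to the LUMO of partner B at B3LYP-D3(BJ)/def2-SVP, 7.5 eV.

The figure to remember for this step is a barrier of 23.7 kcal/mol in free energy (harmonic, 1 atm) above the complex of the two partners at ωB97M-V/def2-TZVP//B3LYP-D3(BJ)/def2-SVP in the gas phase. The blind forecast of 14.0 kcal/mol for the barrier in free energy (harmonic, 1 atm) above the complex of the two partners at ωB97M-V/def2-TZVP//B3LYP-D3(BJ)/def2-SVP in the gas phase was 9.7 kcal/mol too low.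

Beyond the saddle point, the path ends with a reaction energy of -45.6 kcal/mol in free energy (harmonic, 1 atm) between the minima at the two ends of the path at ωB97M-V/def2-TZVP//B3LYP-D3(BJ)/def2-SVP in the gas phase.

Back to the geometry of the saddle point, starting with the carbon-carbon contact. The optimised structure has C7-C9 measuring 2.22 Å at the transition state. The forecast of 2.22 Å for C7-C9 was exactly right, which counts as a hit.

Then the nitrogen end, where the structure has N2-C1 measuring 2.40 Å. Regarding this second contact, the forecast of 2.48 Å for N2-C1 was 0.08 Å too long, which counts as a hit.

For comparison, the finished ring has C7-C9 measuring 1.52 Å at the product end of the path and N2-C1 measuring 1.47 Å.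

Last question: how far have the bonds come? The charges are IAO charges and the bond orders are of Wiberg's kind, in the IAO basis, at B3LYP-D3(BJ)/def2-SVP. The bond order of C7-C9 at the transition state, 0.30, and that of N2-C1, 0.26, are about the same. Among the bonds already present, the saddle point has a bond order of 2.09 for C7-N8 at the transition state, a bond order of 1.53 for C9-C1 and a bond order of 1.45 for N8-N2. C7-C9 stands at 31% of its change in bond order, and N2-C1 stands at 26% of its change in bond order. On average the two forming bonds stand at 28% of their change in bond order. On the look of the transition state, the blind forecast that the transition state would be central does not hold: the saddle point is early.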